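The forecaster could see no number of the calculation, only the structures and the bonds that change. Those structures are the reaction as drawn: `Br/[CH:8]=[CH:2]/[CH:5]=[CH2:7].Clc1ccccc1[CH:4]=[O:1]>>Clc1ccccc1[C@@H:4]1[CH2:7][CH:5]=[CH:2][C@@H:8](Br)[O:1]1`. As drawn, from left to right, this step is a hetero-Diels-Alder reaction of a diene with a heterodienophile. Partner A is `[CH2:7]=[CH:5]/[CH:2]=[CH:8]/Br`, which bears C2, C5, C7 and C8, and partner B is `[O:1]=[CH:4]c1ccccc1Cl`, which bears O1 and C4. Read from the drawing, C7, the methylene end of partner A, joins C4, the carbonyl carbon of partner B. C8, the carbon that bears the bromine, joins O1. So C7-C4 forms and C8-O1 forms, and a ring of six atoms closes. In the drawn product, C5-C2 rises to a double bond, while C7-C5, C2-C8 and C4-O1 each drop to a single bond. The chlorine stands on the aromatic ring, on the carbon next to the one that bears C4.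

The forecaster reasoned that an aldehyde would be a weak two-atom partner. It expected the halogen on partner A to withdraw inductively and to donate only weakly. It thought that the ortho chlorine would raise the electrophilicity of the carbonyl only slightly. The forecaster argued that no solvent or acid would be there to polarise the carbonyl. It concluded that the step should be hard.

The forecaster then turned to the two new bonds. It reasoned that the lone pair of the bromine would push electron density toward C7. That would make C7 the nucleophilic end of the diene. C4, as the carbonyl carbon, should be the electrophilic end of partner B. The forecaster expected C7 and C4 to approach closely. It expected C8-O1 to stay longer, because that bond would join the halogenated carbon to the less electrophilic oxygen.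

The forecaster judged that both bonds would still be longer than their final lengths at the transition state. It expected the carbonyl and the diene to be reorganised already by that point. It assumed that the reaction would not be strongly exothermic. It concluded that the transition state should be central.

The calculation locates a transition state on the exo path, where the reacting atoms form a ring of six atoms, with a single imaginary frequency of 544i cm-1. C7-C4 makes up 59% of the stretching of the two forming bonds in the imaginary mode, and C8-O1 makes up 41% of the stretching of the two forming bonds in the imaginary mode. The optimised structure has C7-C4 measuring 2.07 Å at the transition state. The forecast of 2.04 Å for C7-C4 turned out 0.03 Å too short, which counts as a hit. The second forming bond appears with C8-O1 measuring 1.96 Å. The forecast of 2.32 Å for C8-O1 turned out 0.36 Å too long. The path ends with C7-C4 measuring 1.53 Å at the product end of the path and C8-O1 measuring 1.36 Å.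

The next question is how far each bond has come. Charges are IAO charges and bond orders are Wiberg bond orders in the IAO basis, at B3LYP-D3(BJ)/def2-SVP. The saddle point carries a C7-C4 bond order of 0.47 at the transition state and a C8-O1 bond order of 0.40. Along the chain of partner A stand a C7-C5 bond order of 1.40, a C5-C2 bond order of 1.46 and a C2-C8 bond order of 1.39. The carbonyl of partner B has a C4-O1 bond order of 1.38. C7-C4 stands at 47% of its change in bond order, and C8-O1 stands at 37% of its change in bond order. On average the two forming bonds stand at 42% of their change in bond order, and the structure has a synchronicity of 0.88 at the transition state. Concerning the look of the transition state, the blind forecast that the transition state would be central holds: the transition state is central. Between the two molecules, partner A has given up 0.22 e of charge at the transition state, and partner B has taken up 0.22 e of charge at the transition state.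

Now the energies: the setting, unless another is named: enthalpy, PBE0-D3(BJ)/def2-SVP//B3LYP-D3(BJ)/def2-SVP, the gas phase, with a barrier measured from the separated molecules. For the step as a whole, the calculation gives a reaction energy of -35.4 kcal/mol between the separate, relaxed molecules of the two sides, in enthalpy at PBE0-D3(BJ)/def2-SVP//B3LYP-D3(BJ)/def2-SVP in the gas phase. At this level, the reaction is more exothermic than the forecaster assumed. The climb to the saddle point can be split into the cost of distorting each partner and the interaction between them. The electronic distortion energy of partner B at B3LYP-D3(BJ)/def2-SVP in the gas phase, 13.6 kcal/mol, is smaller than that of partner A, 27.8 kcal/mol. The 27.8 kcal/mol of electronic energy to distort partner A, the 13.6 kcal/mol of electronic energy to distort partner B and the electronic interaction energy of -21.4 kcal/mol between them add up to the barrier of 20.0 kcal/mol in electronic energy above the separated molecules at B3LYP-D3(BJ)/def2-SVP in the gas phase. In the home setting, the step carries a barrier that comes to 18.7 kcal/mol above the separated molecules, in enthalpy at PBE0-D3(BJ)/def2-SVP//B3LYP-D3(BJ)/def2-SVP in the gas phase. The blind forecast of 28.0 kcal/mol for the barrier in enthalpy above the separated molecules at PBE0-D3(BJ)/def2-SVP//B3LYP-D3(BJ)/def2-SVP in the gas phase turned out 9.3 kcal/mol too high. For steps of this kind the more reliable ωB97M-V/def2-TZVP puts the reaction energy about 7 kcal/mol higher than PBE0-D3(BJ)/def2-SVP does, which would make it about -28 kcal/mol in enthalpy for this step. ωB97M-V/def2-TZVP also gives this step an electronic barrier of 24.7 kcal/mol.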